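Bonds to make and break, from `C/[CH:3]=[S+:2]/[O-:7].FC(F)(F)[C:4]1=[CH:5]CCCC1>>C[C@H:3]1[S:2][O:7][C@:4]2(C(F)(F)F)CCCC[C@H:5]12`: C3-C5 and O7-C4 form, and C3-S2 and C5-C4 each drop to a single bond.

As drawn, from left to right, this step is a 1,3-dipolar cycloaddition of a sulfine (a thiocarbonyl oxide) to an alkene.

The group on the reacting carbon of the ring sits under the dipole's middle atom, and the ring that holds the reacting double bond points away from that atom; this sulfine has two forms, and this step starts from the one with the larger group on carbon across from the oxygen; its barrier and reaction energy count from that form alone.

The sulfine `C/[CH:3]=[S+:2]/[O-:7]` is a chain of three atoms, C3, S2 and O7, with a methyl group and one hydrogen on C3, a formal plus charge on S2 and a formal minus charge on O7. The alkene `FC(F)(F)[C:4]1=[CH:5]CCCC1` is a six-membered carbon ring with its double bond between C4 and C5; C4 bears the trifluoromethyl group and C5 bears one hydrogen. The product `C[C@H:3]1[S:2][O:7][C@:4]2(C(F)(F)F)CCCC[C@H:5]12` holds a five-membered ring of C3, S2, O7, C4 and C5, fused to the six-membered carbon ring along C4-C5. S2 is now a neutral sulfur between C3 and O7, and O7 is neutral too. C4 now carries O7 beside the trifluoromethyl group, and C5 carries C3 beside its hydrogen. The product is drawn with a defined configuration at C3, C4 and C5.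

Each barrier stands above the separated molecules; every structure stays as optimised in the gas phase; a solvent model changes the energy alone; the barriers told here are electronic energies, all at B3LYP-D3(BJ)/def2-SVP.

This step's barrier stands at 10.3 kcal/mol in the gas phase and at 12.3 kcal/mol in a conductor-like polarizable continuum model of acetonitrile: the change of medium shifts the barrier by +2.0 kcal/mol.

Among the steps counted for the class, 492 in all, eight of ten shifts lie from +1.2 kcal/mol to +3.6 kcal/mol, around a median of +2.5 kcal/mol; this step does not belong to those counted and lies within that span.

Where a further step of this class comes in, to get the barrier in the conductor-like model of acetonitrile, add 2.5 kcal/mol to the one in the gas phase, plus or minus 1.3 kcal/mol (so far does the span reach from its median); no error of a continuum model is in that margin, only the spread of the shift; more than half of the median shift is margin here (1.3 kcal/mol of 2.5 kcal/mol): the direction carries to a further step, the size much less so.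

With this step's own numbers the rule reads 10.3 kcal/mol plus 2.5 kcal/mol, or 12.8 kcal/mol, while the conductor-like model of acetonitrile gives 12.3 kcal/mol, a distance of 0.5 kcal/mol, inside the margin; had nothing been added, 2.0 kcal/mol would lie between the two. The def2-SVP basis is too small for the bonds of oxidised sulfur. This step's gas-phase barrier is better taken from ωB97M-V/def2-TZVP, which on the same geometries gives 21.7 kcal/mol.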